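`C[C:5](=[O:7])[CH-:8][N+:6]#[C:3]C1OCCO1>>C[c:5]1[o:7][c:3](C2OCCO2)[n:6][cH:8]1`

`C[C:5](=[O:7])[CH-:8][N+:6]#[C:3]c1ccccc1Cl>>C[c:5]1[o:7][c:3](-c2ccccc2Cl)[n:6][cH:8]1`

Read from left to right, both reactions drawn here are of one class: each is a ring closure of a C-acyl nitrile ylide to an oxazole.

Both reactions have the same working end. A methyl ketone, with C5 double-bonded to O7, sits on C8, the carbon drawn with one hydrogen and the negative charge. C8 is joined to N6, which carries the positive charge and a triple bond to C3. O7 and C3 are the two ends of the open chain O7, C5, C8, N6, C3. In each reaction the new bond is C3-O7, and it closes the ring. No bond breaks as drawn. C5-O7 drops to a single bond, C8-C5 rises to a double bond, and the C3-N6 triple bond becomes a double bond. The formal charges are gone in the drawn products.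

The one group that changes sits on C3, an atom that gains a bond. In the 1,3-dioxolan-2-yl member it is a saturated ring of five atoms, two of them oxygen, joined through the carbon between those oxygens. In the 2-chlorophenyl member it is a benzene ring with chlorine on the carbon next to the point of attachment.

An oxazole is a five-membered ring with one oxygen and one nitrogen. Each product is an oxazole with methyl on C5, hydrogen on C8 and the changed group on C3, between O7 and N6.

A gap is called only where it is larger than 1.0 kcal/mol; either member's barrier starts from the reactant at its lowest located minimum; no structure is optimised anew for the other kind of energy: geometries and harmonic frequencies are those of B3LYP-D3(BJ)/def2-SVP; the level B3LYP-D3(BJ)/def2-SVP and the gas phase apply to every barrier here; the free energies are for 298.15 K, each molecule taken as an ideal gas at 1 atm.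

The barriers in electronic energy are 2.4 kcal/mol for the 1,3-dioxolan-2-yl member and 1.2 kcal/mol for the 2-chlorophenyl member; between the two lies a gap of 1.2 kcal/mol, the 2-chlorophenyl member being the lower.

In free energy one finds a barrier of 4.2 kcal/mol for the 1,3-dioxolan-2-yl member and of 2.6 kcal/mol for the 2-chlorophenyl member: the two lie 1.6 kcal/mol apart, and the 2-chlorophenyl member has the lower barrier.

The barriers move by +1.8 kcal/mol for the 1,3-dioxolan-2-yl member and by +1.4 kcal/mol for the 2-chlorophenyl member between electronic energy and free energy; the 2-chlorophenyl member's barrier less the 1,3-dioxolan-2-yl member's makes a gap of -1.2 kcal/mol before the change and of -1.6 kcal/mol after, a move of 0.4 kcal/mol.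

With 39 pairs of 40 reactions of this class counted, 0.8 kcal/mol is the median size of a barrier's move and 0.4 kcal/mol that of a gap's; eight of ten gaps move by 0.9 kcal/mol or less; where the gap is called in electronic energy, in 22 pairs, the order holds in free energy in 16, turns in none and is too close to call in 6; this pair is one of those counted.

As for a further pair of this class, the gap in electronic energy stands for the gap in free energy, give or take 0.9 kcal/mol in eight cases of ten; the barriers themselves move at least twice as far: 0.8 kcal/mol in the median against 0.4 kcal/mol; the 0.9 kcal/mol comes from the spread of the gaps' moves and says nothing of the error of the harmonic treatment.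

This pair's gap moves by 0.4 kcal/mol, within the allowance of 0.9 kcal/mol; the 2-chlorophenyl member has the lower barrier in electronic energy and in free energy alike: the order holds.

How often such an estimate holds was counted on some computed cases of the class; for further cases it may hold less often.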